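Bonds to make and break in `CC(=O)OC[CH2:2][C:4](=O)[N:1]=[N+:8]=[N-:5]>>CC(=O)OC[CH2:2][N:1]=[C:4]=O.[N:8]#[N:5]`: C2-N1 forms, C2-C4 breaks and N1-N8 breaks. The starting molecule is the acyl azide `CC(=O)OC[CH2:2][C:4](=O)[N:1]=[N+:8]=[N-:5]`, and the two products are the isocyanate `CC(=O)OC[CH2:2][N:1]=[C:4]=O` and dinitrogen `[N:8]#[N:5]`. As drawn, from left to right, this step is a Curtius rearrangement.

Note to self: go through the atoms one at a time. C2 is a methylene carbon. It carries two hydrogens, and its other neighbours in the reactant are C4 and a second, unlabelled methylene carbon. That second methylene is bonded to the oxygen of an acetate ester, so the ester group stands one carbon along from C2. The ester group is drawn the same on both sides of the arrow.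

C4 is the carbonyl carbon of the acyl azide. Its double bond to oxygen is also drawn the same on both sides. N1 is the azide nitrogen attached to C4. It has a double bond to N8, and N8 has a double bond to N5. N8 carries the formal plus charge, N5 carries the formal minus charge, and N1 carries none.

Now follow the atoms across the arrow. C2 starts on C4 and ends on N1, so the acetoxyethyl chain moves from a carbon to the neighbouring nitrogen. N1 starts bonded to C4 and N8 and ends bonded to C2 and C4. C4-N1, a single bond in the azide, rises to a double bond. C4 ends with two neighbours, N1 and its oxygen, each joined to it by a double bond. N8 and N5 leave as one molecule, and N8-N5 rises to a triple bond. The formal charges of the azide are gone from both products, and each side of the arrow is neutral overall.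

The count for the step: one bond forms, two bonds break and two bonds change order. All five lie among C2, C4, N1, N8 and N5.

Energies are electronic, at B3LYP-D3(BJ)/def2-SVP in the gas phase, counted from the minimum at the reactant end of the path; how far a bond has come means the share made of its change in Wiberg bond order between the path's two ends. The barrier comes to 36.1 kcal/mol, the reaction energy to -47.5 kcal/mol. The saddle point in numbers: C2-N1 2.17 Å (bond order 0.17), C2-C4 1.60 Å (bond order 0.77) and N1-N8 1.82 Å (bond order 0.46). The 165 steps of its class, computed alike, have a median of 35% for how far the three forming and breaking bonds have come at the saddle point, and eight of ten lie between 33% and 36%; here it is 35% on the mean: this step lies at that median. Cut in two at their median reaction energy, -47.7 kcal/mol, these steps part so: the more downhill half has its saddle points at a median of 35%, the other half at 35%: in this class the two halves do not part clearly; this step is of the less downhill half. Three classes, computed alike and ordered by their median reaction energies, each with that median and, behind it, the median of how far the bonds have come at its saddle points: this step's class, 165 steps: -47.7 kcal/mol, 35%; a propargyl Claisen-type [3,3]-sigmatropic rearrangement to an allene, 120 steps: -24.9 kcal/mol, 38%; a Diels-Alder reaction of an azine with an alkene, 210 steps: -7.0 kcal/mol, 42%. With the geometries unchanged, a better level, ωB97M-V/def2-TZVP, gives this step a barrier of 28.1 kcal/mol. For steps of this kind ωB97M-V/def2-TZVP puts the reaction energy about 8 kcal/mol lower than B3LYP-D3(BJ)/def2-SVP does, which would make it about -56 kcal/mol for this step. At ωB97M-V/def2-TZVP the median reaction energy for this step's class would be about -56 kcal/mol in place of -47.7 kcal/mol. At ωB97M-V/def2-TZVP the median reaction energy for the Diels-Alder reaction of an azine with an alkene would be about -13 kcal/mol in place of -7.0 kcal/mol.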